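Two new bonds have to be made in `CO/[CH:4]=[CH:6]/[CH:2]=[CH:3]/C.FC(F)[CH:1]=[O:5]>>CO[C@H:4]1[CH:6]=[CH:2][C@@H:3](C)[C@H:1](C(F)F)[O:5]1`: C3-C1 forms and C4-O5 forms. C1-O5 drops to a single bond. C6-C4 drops to a single bond, C3-C2 drops to a single bond, and C2-C6 rises to a double bond. C4 carries the methoxy group, C3 the methyl group and C1 the difluoromethyl group, and the drawn product holds a ring of six atoms: O5, C1, C3, C2, C6 and C4. The step drawn here, read from left to right, is a hetero-Diels-Alder reaction of a diene with a heterodienophile. At the saddle point the reacting atoms form a ring of six atoms, and the arrangement is exo, with the difluoromethyl group as reference. The saddle point and the minima on both sides were optimised at B3LYP-D3(BJ)/def2-SVP, and every other level is a single point on those geometries. What does each of these levels do to the barrier, and how high is that barrier at each of them?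

For the energies that come now, the level is B3LYP-D3(BJ)/def2-SVP in the gas phase, the energies are given in electronic energy and a barrier is counted from the separated molecules, unless something else is named. The levels are taken one functional after another, and within a functional one basis set after another. At the head of the series, set against B3LYP-D3(BJ)/def2-SVP, B3LYP/6-31G(d)//B3LYP-D3(BJ)/def2-SVP raises the barrier, counted from the separated molecules, by 8.2 kcal/mol; both barriers are in electronic energy in the gas phase. For the second single point, set against B3LYP-D3(BJ)/def2-SVP, B3LYP-D3(BJ)/def2-TZVP//B3LYP-D3(BJ)/def2-SVP raises the barrier, counted from the separated molecules, by 5.7 kcal/mol; both barriers are in electronic energy in the gas phase. The third single point brings another functional: set against B3LYP-D3(BJ)/def2-SVP, M06-2X/6-31G(d)//B3LYP-D3(BJ)/def2-SVP raises the barrier, counted from the separated molecules, by 2.4 kcal/mol; both barriers are in electronic energy in the gas phase. The fourth opens the remaining functional: set against B3LYP-D3(BJ)/def2-SVP, ωB97X-D/6-311+G(d,p)//B3LYP-D3(BJ)/def2-SVP raises the barrier, counted from the separated molecules, by 6.7 kcal/mol; both barriers are in electronic energy in the gas phase. The fifth keeps that functional with another basis set: set against B3LYP-D3(BJ)/def2-SVP, ωB97X-D/def2-TZVP//B3LYP-D3(BJ)/def2-SVP raises the barrier, counted from the separated molecules, by 9.0 kcal/mol; both barriers are in electronic energy in the gas phase. Now the barriers themselves, in the same order of levels: keeping the structures of the saddle point and of the minima on both sides as B3LYP-D3(BJ)/def2-SVP gave them, the barrier in electronic energy above the separated molecules in the gas phase is 8.1 kcal/mol at B3LYP-D3(BJ)/def2-SVP, 16.3 kcal/mol at B3LYP/6-31G(d), 13.8 kcal/mol at B3LYP-D3(BJ)/def2-TZVP, 10.5 kcal/mol at M06-2X/6-31G(d), 14.8 kcal/mol at ωB97X-D/6-311+G(d,p) and 17.1 kcal/mol at ωB97X-D/def2-TZVP.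

The two ends of the step raise the same question for the reaction energy. The geometry's own level places the product side at a reaction energy of -34.7 kcal/mol between the separate, relaxed molecules of the two sides, in electronic energy at B3LYP-D3(BJ)/def2-SVP in the gas phase. The opening pair of single points comes to a reaction energy of -27.4 kcal/mol between the separate, relaxed molecules of the two sides, in electronic energy at B3LYP/6-31G(d)//B3LYP-D3(BJ)/def2-SVP in the gas phase and a reaction energy of -26.6 kcal/mol between the separate, relaxed molecules of the two sides, in electronic energy at B3LYP-D3(BJ)/def2-TZVP//B3LYP-D3(BJ)/def2-SVP in the gas phase. The third single point gives a reaction energy of -42.8 kcal/mol between the separate, relaxed molecules of the two sides, in electronic energy at M06-2X/6-31G(d)//B3LYP-D3(BJ)/def2-SVP in the gas phase. The remaining pair stands at a reaction energy of -34.8 kcal/mol between the separate, relaxed molecules of the two sides, in electronic energy at ωB97X-D/6-311+G(d,p)//B3LYP-D3(BJ)/def2-SVP in the gas phase and a reaction energy of -32.7 kcal/mol between the separate, relaxed molecules of the two sides, in electronic energy at ωB97X-D/def2-TZVP//B3LYP-D3(BJ)/def2-SVP in the gas phase.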